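Exam question: for the step `C/[CH:3]=[CH:8]/C.CC(C)[C:1](=[O:6])[O:2][OH:5]>>C[C@@H:3]1[C@@H:8](C)[O:5]1.CC(C)[C:1]([OH:6])=[O:2]`, how far does the barrier of this one saddle point differ from level to level of theory?

C3-O5 and C8-O5 have to form, and H5-O6 has to form as well. O5-H5 breaks and O5-O2 breaks. O5 passes from the peracid `CC(C)[C:1](=[O:6])[O:2][OH:5]` to the alkene `C/[CH:3]=[CH:8]/C`, while H5 passes from O5 to O6 within the peracid. In the acid part of the drawing, C1-O6 drops to a single bond and O2-C1 rises to a double bond. On the alkene side, C3-C8 drops to a single bond. C3 and C8 each keep their methyl group. The drawn product `C[C@H]1O[C@@H]1C` has a three-membered ring. The isopropyl group on C1 stands unchanged on both sides, and the second product is the carboxylic acid `CC(C)C(=O)O`. As drawn, from left to right, this step is an epoxidation of an alkene by a peracid (the Prilezhaev reaction).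

The saddle point and the minima on both sides were optimised at B3LYP-D3(BJ)/def2-SVP, and every other level here is a single point on those geometries. What does each single point do to the barrier of this saddle point? How high is the barrier at each level? And what reaction energy belongs to each? Unless the sentence names something else, read every energy as electronic energy at B3LYP-D3(BJ)/def2-SVP in the gas phase and every barrier as measured from the separated molecules.

Three single points stand beside the geometry's own level, and the shifts come ahead of the barriers. For the first of them, going from B3LYP-D3(BJ)/def2-SVP to PBE0-D3(BJ)/def2-TZVP//B3LYP-D3(BJ)/def2-SVP, in electronic energy in the gas phase, raises the barrier, counted from the separated molecules, by 5.0 kcal/mol. For the second, going from B3LYP-D3(BJ)/def2-SVP to ωB97X-D/6-311+G(d,p)//B3LYP-D3(BJ)/def2-SVP, in electronic energy in the gas phase, raises the barrier, counted from the separated molecules, by 8.5 kcal/mol. For the third, going from B3LYP-D3(BJ)/def2-SVP to ωB97X-D/def2-SVP//B3LYP-D3(BJ)/def2-SVP, in electronic energy in the gas phase, raises the barrier, counted from the separated molecules, by 10.1 kcal/mol.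

Now the barriers themselves, in the same order. The optimised structures carry a barrier of 10.2 kcal/mol in electronic energy above the separated molecules at B3LYP-D3(BJ)/def2-SVP in the gas phase. The first single point yields a barrier of 15.2 kcal/mol in electronic energy above the separated molecules at PBE0-D3(BJ)/def2-TZVP//B3LYP-D3(BJ)/def2-SVP in the gas phase. The second returns a barrier of 18.7 kcal/mol in electronic energy above the separated molecules at ωB97X-D/6-311+G(d,p)//B3LYP-D3(BJ)/def2-SVP in the gas phase. The third gives a barrier of 20.3 kcal/mol in electronic energy above the separated molecules at ωB97X-D/def2-SVP//B3LYP-D3(BJ)/def2-SVP in the gas phase.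

The last question concerns the two ends of the step, the alkene and the peracid on one side, the ring compound and the carboxylic acid on the other. The calculation arrives at a reaction energy that comes to -50.0 kcal/mol in electronic energy between the separate, relaxed molecules of the two sides at B3LYP-D3(BJ)/def2-SVP in the gas phase. The first single point yields a reaction energy that comes to -52.3 kcal/mol in electronic energy between the separate, relaxed molecules of the two sides at PBE0-D3(BJ)/def2-TZVP//B3LYP-D3(BJ)/def2-SVP in the gas phase. The second returns a reaction energy that comes to -54.2 kcal/mol in electronic energy between the separate, relaxed molecules of the two sides at ωB97X-D/6-311+G(d,p)//B3LYP-D3(BJ)/def2-SVP in the gas phase. The third gives a reaction energy that comes to -55.6 kcal/mol in electronic energy between the separate, relaxed molecules of the two sides at ωB97X-D/def2-SVP//B3LYP-D3(BJ)/def2-SVP in the gas phase.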